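`C[CH:1](C)[C:9](=O)CN.[CH2:2]=[CH2:7]`

A ring of four atoms at the saddle point, C1, C2, C7 and C9, holds every bond change of the reaction `C[CH:1](C)[C:9](=O)CN.[CH2:2]=[CH2:7]>>C[CH:1](C)[CH2:2][CH2:7][C:9](=O)CN`. Sorted by what happens to the bonds, this step stands with steps that start from two molecules, from a public data set, recomputed at one level, in which likewise two carbon-carbon bonds form, a carbon-carbon bond breaks and a carbon-carbon double bond becomes a single bond. The sorting looks at the changing bonds and at which of them share an atom, at nothing beyond in the molecules; the members hold up to 10 non-hydrogen atoms. The reactant `C[CH:1](C)[C:9](=O)CN` is an amino ketone. Its carbonyl carbon C9 bears the oxygen, C1 and a methylene group that carries a primary amino group. C1 is the methine carbon of an isopropyl group, with two methyl groups and one hydrogen on it. The other reactant, `[CH2:2]=[CH2:7]`, is ethene: C2 and C7 are two methylene ends joined by the double bond. Of the four reacting atoms, C1 and C9 are bonded to each other in the ketone, and C2 and C7 are bonded to each other in ethene. C1-C9 breaks, the single bond between the methine carbon and the carbonyl carbon. C1-C2 forms at one end of the ethene unit, and C7-C9 forms at the other. C7-C2 drops to a single bond. In the product `C[CH:1](C)[CH2:2][CH2:7][C:9](=O)CN`, the new bonds place a two-carbon chain between the methine carbon and the carbonyl carbon: C1 now bears C2 in the place of C9, and C9 now bears C7 in the place of C1. The two barriers told here count from the separated molecules; in this class two molecules meet at the saddle point; all at B3LYP-D3(BJ)/def2-SVP in the gas phase, the geometries and harmonic frequencies too. Vibrations keep half a quantum each even at absolute zero: the zero-point energy; its change on the way to the saddle point goes into the barrier. For this step the calculation gives 71.8 kcal/mol in electronic energy and 72.8 kcal/mol with zero-point energy: its correction is +1.0 kcal/mol. +0.9 kcal/mol is the median correction over 186 of the class's steps, and +0.1 kcal/mol to +1.5 kcal/mol holds four in five of them; the step told here lies inside that range. Adding 0.9 kcal/mol to the electronic barrier of each of these steps gave the one with zero-point energy to within 0.8 kcal/mol in at least four cases in five: the margin to keep. Checked on this step itself: 72.7 kcal/mol from the rule, 72.8 kcal/mol from the calculation, a distance of 0.1 kcal/mol, inside the margin. This step's electronic barrier is better taken from ωB97M-V/def2-TZVP, which on the same geometries gives 78.9 kcal/mol.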